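`[Pd+:2]([c:6]1nc(cnc1C(C)(C)C)C(=O)Nc1scc(C)n1)(<-[OH:3][B-:5](O)(O)[c:4]1ccc(cc1)F)<-[P:1](c1ccccc1)(c1ccccc1)c1ccccc1`

Next to Pd2 I find P1, the ring carbon C6 and the oxygen O3. C6 belongs to a pyrazine ring, with a tert-butyl group on the neighbouring carbon and an amide leading out to a methylthiazole. O3 gives both electrons to Pd2 and also sits on B5. B5 holds two hydroxyl groups and C4 of a fluorophenyl ring. Pd2 carries a plus charge and B5 a minus charge. I write the step down: `[Pd+:2]([c:6]1nc(cnc1C(C)(C)C)C(=O)Nc1scc(C)n1)(<-[OH:3][B-:5](O)(O)[c:4]1ccc(cc1)F)<-[P:1](c1ccccc1)(c1ccccc1)c1ccccc1>>[Pd:2](<-[P:1](c1ccccc1)(c1ccccc1)c1ccccc1)([c:4]1ccc(F)cc1)([c:6]1c(C(C)(C)C)ncc(n1)C(Nc1scc(C)n1)=O)<-[OH:3][B:5](O)O`. The energies and coordinates were computed with a neural network potential named OrbMol v2. Which group moves? I compare both sides: the fluorophenyl ring sits on B5 at the start and on Pd2 at the end. The drawing shows a transmetalation from boron to palladium. The bond Pd2-C4 is completed, and C4-B5 is lost. Where is C4 before it moves? The drawing leaves it out, but C4 bridges B5 and Pd2 from the start. What is P1 part of? P1 belongs to triphenylphosphine. How do the groups stand around the metal? Around Pd2, C4 faces P1 and O3 faces C6 at the saddle point. The potential aims to copy ωB97M-V with def2-TZVPD. Now I follow the bonds through the three points, beginning with the moving carbon. Pd2-C4 passes from 2.32 Å at the start to 2.17 Å at the transition state and to 2.05 Å at the end. C4-B5 is 1.65 Å at the start and 1.94 Å at the saddle. The angle Pd2-C4-B5 is 84° at the start and 77° in the transition structure. Next I look at the other neighbours of Pd2. At the transition state Pd2-P1 comes to 2.30 Å; it is 2.25 Å at the start and 2.36 Å at the end. Pd2-O3 moves from 2.13 Å at the start to 2.13 Å at the saddle point. Then I turn to boron, which ends with its three oxygens, one of them still O3 on Pd2. At the saddle point B5-O3 measures 1.49 Å; it is 1.55 Å at the start and 1.40 Å at the end. What happens to the geometry at B5? The sum of the three oxygen-boron-oxygen angles at B5 reads 339° at the transition state, against 332° at the start and 360° at the end. That leaves the energies. The measure is gas-phase electronic energy, from the starting minimum, except where stated. I write down a climb of 11.2 kcal/mol in electronic energy to the saddle point, then a free energy barrier of 11.0 kcal/mol at 298 K (Grimme's treatment of low modes). A single initial conformer stands behind the barrier. The second minimum sits 10.6 kcal/mol below the first in electronic energy. In free energy at 298 K the end lies at -11.6 kcal/mol against the start. I add a barrier of 21.8 kcal/mol in electronic energy for the way back to my notes. The remaining steps of the cycle were not computed.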